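`C[C:5](C)=[CH:4]N.N=[C:2]=[O:9]`

Student: How close can one get to the barrier and the saddle-point geometry of this four-membered ring closure just by looking at the two molecules?

Tutor: Let me take you through what a forecaster made of it, seeing only the drawings. The forecaster thought at once that the two new bonds should not form in step. It reasoned that the amino group on C4 would push its lone pair toward C5, so that C5 should be the nucleophilic end. C4 was expected to be able to carry positive charge once C5 had committed. On the other molecule, the forecaster judged that C2 would be strongly electrophilic, and it thought that O9 would be a weak nucleophile. The forecaster concluded that the carbon-carbon contact should already be near a forming bond at the saddle point, while the carbon-oxygen contact should remain long. For the energy, the forecaster argued that the push and pull between the two molecules should keep the climb from being costly, although it expected some cost to remain. With one bond partly made and the other untouched, the forecaster reasoned that the transition state should lie early on the overall coordinate.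

Now let us fix the names and the drawing before any number comes in. In what follows, partner A is `C[C:5](C)=[CH:4]N`, which bears C4 and C5, and partner B is `N=[C:2]=[O:9]`, which bears C2 and O9. The whole change is `C[C:5](C)=[CH:4]N.N=[C:2]=[O:9]>>[H]/N=[C:2]1/[O:9][CH:4](N)[C:5]1(C)C`. Reading the drawings, C5-C2 forms and C4-O9 forms, so a ring closes. The product ring has four members, with the imine nitrogen left outside it, the two methyl groups on C5 and the amino group on C4. C5-C4 drops to a single bond, and C2-O9 drops to a single bond as well.

Start with the geometry, since you asked about it. The optimised saddle point has C5-C2 at 1.72 Å at the transition state. On that carbon-carbon distance, the forecast of 1.98 Å for C5-C2 is 0.26 Å longer than the calculated value. The ring-closing contact is next, and the same structure shows C4-O9 at 2.31 Å. The forecast of 2.60 Å for C4-O9 is 0.29 Å longer than the calculated value. For scale, the finished ring has C5-C2 at 1.53 Å at the product end of the path and C4-O9 at 1.49 Å.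

Distances tell only part of how far each bond has come, and bond orders tell the rest. A word on terms: by bond order is meant the Wiberg bond order in the IAO basis, by charge the IAO charge, at B3LYP-D3(BJ)/def2-SVP. In the calculation, C5-C2 stands at 70% of its change in bond order at the transition state, whereas C4-O9 stands at 12% of its change in bond order. Putting the pair on one scale, on average the two forming bonds stand at 41% of their change in bond order. As to where on the coordinate the saddle point lies, the blind forecast that the transition state would be early does not hold: this is a central transition state.

Charge moves between the molecules too: partner A has given up 0.53 e of charge at the transition state. On single atoms, the computed structures show C4 with a charge of -0.04 e at the reactant end of the path and C4 with a charge of 0.17 e at the transition state. The oxygen goes the other way, with O9 with a charge of -0.36 e at the reactant end of the path and O9 with a charge of -0.59 e at the transition state.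

That leaves your question about the height of the climb. The convention comes before the value: barriers are counted from the complex of the two partners; unless something else is named they are given in electronic energy, in the gas phase, at ωB97M-V/def2-TZVP//B3LYP-D3(BJ)/def2-SVP. What it costs to bring the two molecules into the saddle-point shape can be taken apart, and the 18.4 kcal/mol of electronic energy to distort partner A, the 35.1 kcal/mol of electronic energy to distort partner B and the electronic interaction energy of -26.0 kcal/mol between them add up to the barrier of 27.5 kcal/mol in electronic energy above the separated molecules at B3LYP-D3(BJ)/def2-SVP in the gas phase. The overall change along the path is a 2.9 kcal/mol reaction energy in electronic energy between the minima at the two ends of the path at ωB97M-V/def2-TZVP//B3LYP-D3(BJ)/def2-SVP in the gas phase. The climb itself comes out as a barrier in electronic energy above the complex of the two partners at ωB97M-V/def2-TZVP//B3LYP-D3(BJ)/def2-SVP in the gas phase that comes to 33.9 kcal/mol. Regarding that height, the blind forecast of 16.0 kcal/mol for the barrier in electronic energy above the complex of the two partners at ωB97M-V/def2-TZVP//B3LYP-D3(BJ)/def2-SVP in the gas phase lies 17.9 kcal/mol under the calculated value.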